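In `C[C@H:6]1O[C:3](N)=[N:9][CH2:1]1>>C[C@H:6]1O[C@@:3]1(N)[N:9]=[CH2:1]`, C6-C3 has to form. C6-C1 has to break. Sorted by what happens to the bonds, this step stands with steps that start from one molecule, from two public data sets, recomputed at one level, in which likewise a carbon-carbon bond forms, a carbon-carbon bond breaks, a carbon-nitrogen single bond becomes a double bond and a carbon-nitrogen double bond becomes a single bond. Membership goes by the changing bonds and by which of them share an atom, not by what else the molecule bears; the largest member has 10 non-hydrogen atoms.

What does the reactant hold at these atoms? It is a five-membered ring of C6, the ring oxygen, C3, N9 and C1. C6 bears a methyl group and one hydrogen and is a stereocentre. C1 is a methylene unit between C6 and N9. C3 stands between the ring oxygen and N9, bears an amino group and has a double bond to N9.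

Which bonds change among these atoms? C6-C3 forms across the ring. C6-C1 breaks, and the five-membered ring opens. C1-N9 rises to a double bond. C3-N9 drops to a single bond. At the saddle point, the reacting atoms C6, C3, N9 and C1 form a ring of four atoms.

What is new in the product? It has a three-membered ring of C3, C6 and the oxygen. C3 is now a stereocentre bearing the amino group, the oxygen, C6 and N9. C1 is now a methylene end, bonded to N9 alone.

The two barriers told here count from the minimum at the reactant end of the path; in this class one molecule passes through the saddle point; all at B3LYP-D3(BJ)/def2-SVP, geometries and harmonic frequencies too, as an ideal gas at 298.15 K and 1 atm. The Gibbs free energy of activation is the electronic barrier plus the changes in zero-point energy and thermal enthalpy, plus the entropy term, which is minus the temperature times the change in entropy. -4.5 kcal/mol: that is the correction of this step, whose barrier is 81.8 kcal/mol in electronic energy and 77.3 kcal/mol in free energy. The entropy term alone comes to -0.6 kcal/mol: a single molecule keeps its translation and nearly all its rotation on the way to the saddle point. 139 steps counted for the class: a median correction of -2.2 kcal/mol, four in five between -4.0 kcal/mol and -0.6 kcal/mol; this step's correction lies under that range. An estimate for a further step of the class: its electronic barrier with 2.2 kcal/mol taken off, give or take 1.8 kcal/mol; at least four counted steps in five bear that out. Here: 79.6 kcal/mol with the median correction, 77.3 kcal/mol by the calculation: 2.3 kcal/mol apart, outside the margin. With the geometries unchanged, a better level, ωB97M-V/def2-TZVP, gives this step an electronic barrier of 90.1 kcal/mol.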